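`C[C:7]1(C)[C:1](=O)[CH2:5][CH2:2]1`

Let us take this one from the bonds. Two bonds of the starting ketone have to go: C7-C1 breaks, and C2-C5 breaks. Two others are kept and change their character: C7-C2 rises to a double bond, and C5-C1 rises to a double bond.

Now look at the molecule, `C[C:7]1(C)[C:1](=O)[CH2:5][CH2:2]1`, and find these atoms. C7 is the carbon that carries the two methyl groups. C1 is the carbonyl carbon. C5 and C2 are the two methylene carbons. What do you get when you cut as described? One fragment keeps C7 and C2 and is the alkene `C[C:7](C)=[CH2:2]`. The other fragment keeps C1, C5 and the oxygen and is `O=[C:1]=[CH2:5]`. So one molecule becomes two, in one step, and at the saddle point the reacting atoms C7, C1, C5 and C2 form a ring of four atoms.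

You can read all that from the drawing. What you cannot read from it is a height. How high is the barrier of this step? And how much does that number move when you keep the geometries and change only the level of the energy? Those are the two questions for today.

One convention comes in here, and you need it only once: the level is B3LYP-D3(BJ)/def2-SVP in the gas phase and the energies are given in electronic energy, unless something else is named; a barrier is counted from the minimum at the reactant end of the path. The saddle point and the minima on both sides of it were optimised at that level, and each further level is a single point on those geometries.

Start with the barriers. According to the calculation, the barrier in electronic energy above the minimum at the reactant end of the path in the gas phase, always with the saddle point and the minima on both sides as optimised at B3LYP-D3(BJ)/def2-SVP, comes to 52.5 kcal/mol at B3LYP-D3(BJ)/def2-SVP, 53.3 kcal/mol at B3LYP/def2-SVP, 54.9 kcal/mol at M06-2X/def2-TZVP and 57.1 kcal/mol at ωB97M-V/def2-TZVP.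

What about the two ends of the path? Take the levels in the same order. The geometry's own level gives a reaction energy in electronic energy between the minima at the two ends of the path at B3LYP-D3(BJ)/def2-SVP in the gas phase that comes to 21.5 kcal/mol. The next calculation gives a reaction energy in electronic energy between the minima at the two ends of the path at B3LYP/def2-SVP//B3LYP-D3(BJ)/def2-SVP in the gas phase that comes to 20.0 kcal/mol. With the third level the calculation gives a reaction energy in electronic energy between the minima at the two ends of the path at M06-2X/def2-TZVP//B3LYP-D3(BJ)/def2-SVP in the gas phase that comes to 20.0 kcal/mol. The fourth calculation gives a reaction energy in electronic energy between the minima at the two ends of the path at ωB97M-V/def2-TZVP//B3LYP-D3(BJ)/def2-SVP in the gas phase that comes to 22.3 kcal/mol.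

Now go back to the second question, and set each barrier against the one from the geometry's own level. How much does each change of level do here? The calculation finds that, in electronic energy in the gas phase, the change from B3LYP-D3(BJ)/def2-SVP to B3LYP/def2-SVP//B3LYP-D3(BJ)/def2-SVP moves the barrier, counted from the minimum at the reactant end of the path, by 0.7 kcal/mol, which counts as about the same. Then comes the third level, where the calculation finds that, in electronic energy in the gas phase, the change from B3LYP-D3(BJ)/def2-SVP to M06-2X/def2-TZVP//B3LYP-D3(BJ)/def2-SVP raises the barrier, counted from the minimum at the reactant end of the path, by 2.3 kcal/mol. For the fourth level the calculation finds that, in electronic energy in the gas phase, the change from B3LYP-D3(BJ)/def2-SVP to ωB97M-V/def2-TZVP//B3LYP-D3(BJ)/def2-SVP raises the barrier, counted from the minimum at the reactant end of the path, by 4.5 kcal/mol.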